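`Cl[C:7]#[N+:1][O-:5].COC[C:9](C(=O)OC)=[CH2:3]`

Two bonds have to be made in this step, C7-C3 and O5-C9, and none of the drawn bonds is broken outright. The partners are `Cl[C:7]#[N+:1][O-:5]`, a linear three-atom unit with chlorine on C7, a formal positive charge on N1 and a formal negative charge on O5, and the alkene `COC[C:9](C(=O)OC)=[CH2:3]`, whose C9 bears a methoxymethyl group and a methyl ester group while C3 is an unsubstituted methylene end. As C7 is joined to C3 and O5 to C9, the C7-N1 triple bond drops to a double bond and the C3-C9 double bond drops to a single bond. The product is `COC[C@@:9]1(C(=O)OC)[O:5][N:1]=[C:7](Cl)[CH2:3]1`, a five-membered heterocycle in which C9 has become a quaternary stereocentre carrying the ring oxygen. At the saddle point the reacting atoms form a ring of five atoms, and the ester carbonyl group is s-cis to the reacting C3-C9 double bond. The saddle point and the minima on both sides were optimised at B3LYP-D3(BJ)/def2-SVP in the gas phase; every other level discussed below is a single point on those geometries.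

What remains open is a matter of numbers. How high is the barrier, and by how much does the value differ when the level is exchanged? A convention is needed at this point: unless something else is named, an energy here is an electronic energy at B3LYP-D3(BJ)/def2-SVP in the gas phase, and a barrier is counted from the separated molecules.

The shifts are taken with the geometry's own level as reference, one level after another. For the first alternative, going from B3LYP-D3(BJ)/def2-SVP to B3LYP/6-31G(d)//B3LYP-D3(BJ)/def2-SVP, in electronic energy in the gas phase, raises the barrier, counted from the separated molecules, by 5.7 kcal/mol. With the second, going from B3LYP-D3(BJ)/def2-SVP to PBE0-D3(BJ)/def2-SVP//B3LYP-D3(BJ)/def2-SVP, in electronic energy in the gas phase, raises the barrier, counted from the separated molecules, by 1.1 kcal/mol. For the third, going from B3LYP-D3(BJ)/def2-SVP to ωB97X-D/def2-SVP//B3LYP-D3(BJ)/def2-SVP, in electronic energy in the gas phase, raises the barrier, counted from the separated molecules, by 4.1 kcal/mol. On the same list, going from B3LYP-D3(BJ)/def2-SVP to ωB97X-D/def2-TZVP//B3LYP-D3(BJ)/def2-SVP, in electronic energy in the gas phase, raises the barrier, counted from the separated molecules, by 6.9 kcal/mol. Finally, going from B3LYP-D3(BJ)/def2-SVP to ωB97M-V/def2-TZVP//B3LYP-D3(BJ)/def2-SVP, in electronic energy in the gas phase, raises the barrier, counted from the separated molecules, by 4.8 kcal/mol.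

The barriers themselves can then be set out. The reference calculation yields a 2.2 kcal/mol barrier in electronic energy above the separated molecules at B3LYP-D3(BJ)/def2-SVP in the gas phase. The single points give a 7.9 kcal/mol barrier in electronic energy above the separated molecules at B3LYP/6-31G(d)//B3LYP-D3(BJ)/def2-SVP in the gas phase and a 3.3 kcal/mol barrier in electronic energy above the separated molecules at PBE0-D3(BJ)/def2-SVP//B3LYP-D3(BJ)/def2-SVP in the gas phase. Next come a 6.3 kcal/mol barrier in electronic energy above the separated molecules at ωB97X-D/def2-SVP//B3LYP-D3(BJ)/def2-SVP in the gas phase and a 9.1 kcal/mol barrier in electronic energy above the separated molecules at ωB97X-D/def2-TZVP//B3LYP-D3(BJ)/def2-SVP in the gas phase. The remaining level returns a 7.0 kcal/mol barrier in electronic energy above the separated molecules at ωB97M-V/def2-TZVP//B3LYP-D3(BJ)/def2-SVP in the gas phase.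

What does the ring closure release? The geometry's own level gives a reaction energy of -52.8 kcal/mol in electronic energy between the separate, relaxed molecules of the two sides at B3LYP-D3(BJ)/def2-SVP in the gas phase. The single points afford a reaction energy of -51.6 kcal/mol in electronic energy between the separate, relaxed molecules of the two sides at B3LYP/6-31G(d)//B3LYP-D3(BJ)/def2-SVP in the gas phase and a reaction energy of -59.1 kcal/mol in electronic energy between the separate, relaxed molecules of the two sides at PBE0-D3(BJ)/def2-SVP//B3LYP-D3(BJ)/def2-SVP in the gas phase. They are accompanied by a reaction energy of -59.2 kcal/mol in electronic energy between the separate, relaxed molecules of the two sides at ωB97X-D/def2-SVP//B3LYP-D3(BJ)/def2-SVP in the gas phase and a reaction energy of -54.7 kcal/mol in electronic energy between the separate, relaxed molecules of the two sides at ωB97X-D/def2-TZVP//B3LYP-D3(BJ)/def2-SVP in the gas phase. The series closes with a reaction energy of -60.3 kcal/mol in electronic energy between the separate, relaxed molecules of the two sides at ωB97M-V/def2-TZVP//B3LYP-D3(BJ)/def2-SVP in the gas phase.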